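`C[C:8](C)([CH:2]=O)[C@:4]1(C)C[C@@H:7]1C`

Question: how does the formyl carbon C2 of `C[C:8](C)([CH:2]=O)[C@:4]1(C)C[C@@H:7]1C` travel from C8 to C7, in what order do the bonds give way, and how high is the climb?

Read the drawn structure of the reactant. C8 is a quaternary carbon that carries two methyl groups, the formyl carbon C2 and the ring carbon C4. C4 belongs to a ring of three carbons and bears a methyl group of its own. C7 is another member of that ring and has one methyl group and one hydrogen. In the product `C[C:8](C)=[C:4](C)C[C@H:7](C)[CH:2]=O` the small ring is gone, and the formyl group sits on C7. The bookkeeping is short: C7-C2 forms, C4-C7 breaks, C8-C2 breaks, and C4-C8 rises to a double bond that carries four carbon substituents. At the saddle point the reacting atoms C2, C8, C4 and C7 make up a ring of four atoms.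

What would one expect from the structures alone? The forecaster reasoned that a thermal shift of a carbon group across three positions is electronically awkward, and it reasoned, mistakenly, that a formyl carbon migrates poorly, whereas formyl is in fact a good migrating group in thermal sigmatropic shifts. On that reasoning the passage should cost a good deal of energy, although the forecaster thought that a ring-opening, nonpolar system would keep the figure within bounds. The forecaster argued that C8-C2 joins a fully substituted carbon to the carbonyl carbon, so that this bond should stretch at the outset. The opening of C4-C7 was expected to go along with that loosening. The closure of C7-C2 was expected only once the formyl carbon had largely come away from C8. The forecaster pictured a stage of loosening and then a stage of closure and alkene formation, and it thought that the saddle point would lie midway.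

Now the calculation, with its conventions stated: the level is B3LYP-D3(BJ)/def2-SVP in the gas phase and the energies are given in electronic energy, unless something else is named; a barrier is counted from the minimum at the reactant end of the path; the bond orders are of Wiberg's kind, in the IAO basis.

The place to look at is the four-membered arrangement near the top of the path, where C2 stands between its old partner and its new one. There, 50% into the stretch of the path in which the bonds change, the electronic energy at B3LYP-D3(BJ)/def2-SVP in the gas phase stands at 56.0 kcal/mol above the minimum at the reactant end of the path; C7-C2 is 2.01 Å long (bond order 0.51), C4-C7 is 2.06 Å long (0.27), C8-C2 is 1.67 Å long (0.72). As to the location of the saddle point, the blind forecast that the transition state would be central holds: judged by how far the bond changes have come, the transition state is central.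

How high is the top itself? The path passes over a barrier of 56.1 kcal/mol in electronic energy above the minimum at the reactant end of the path at B3LYP-D3(BJ)/def2-SVP in the gas phase. A single-point energy on the same geometry yields a barrier of 60.4 kcal/mol in electronic energy above the minimum at the reactant end of the path at ωB97M-V/def2-TZVP//B3LYP-D3(BJ)/def2-SVP in the gas phase. On the height, the blind forecast of 42.0 kcal/mol for the barrier in electronic energy above the minimum at the reactant end of the path at B3LYP-D3(BJ)/def2-SVP in the gas phase lies 14.1 kcal/mol under the calculated value.

Which of the two breaking bonds goes ahead of the other? The computed bond orders say that along the path C8-C2 lags behind C4-C7. The opening of C4-C7 thus runs ahead of the loosening of C8-C2, not along with it as the forecaster had guessed. For the pair that the formyl carbon itself takes part in, the blind forecast that C8-C2 would change before C7-C2 along the path has the numbers leaning against it: they put C7-C2 ahead, though not by enough on every measure for a firm call.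

What remains is to see where the atoms stand at the product end, with C2 on C7 and the former ring open. Here, 98% into the stretch of the path in which the bonds change, the electronic energy at B3LYP-D3(BJ)/def2-SVP in the gas phase stands at 8.8 kcal/mol above the minimum at the reactant end of the path; C7-C2 is 1.57 Å long (bond order 0.93), C4-C7 is 2.31 Å long (0.01), C8-C2 is 2.33 Å long (0.10). The blind forecast that the path would run in two stages does not hold: the path runs in one stage.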